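`C[C:9](=[O:5])[CH:10]=[C:2]=[O:4].FC(F)(F)[C:1]#[CH:6]>>C[c:9]1[o:5][c:1](C(F)(F)F)[cH:6][c:2](=[O:4])[cH:10]1`

`C[C:9](=[O:5])[CH:10]=[C:2]=[O:4].COC[C:1]#[CH:6]>>COC[c:1]1[o:5][c:9](C)[cH:10][c:2](=[O:4])[cH:6]1`

The pair shown is made of two reactions of a single class: each time, from left to right as drawn, a [4+2] cycloaddition of an alpha-oxoketene with an alkyne to a 4H-pyran-4-one.

The trifluoromethyl member and the methoxymethyl member start from the same alpha-oxoketene, and in each it meets an alkyne with a hydrogen on one end. The right-hand side of each reaction is one molecule, a six-membered ring with one oxygen atom in it. Two bonds form, the same ones in both members. O5-C1 forms between the acetyl oxygen of the ketene and the alkyne carbon that carries the group. C2-C6 forms between the central ketene carbon and the alkyne carbon that carries the hydrogen. Double and triple bonds of the left-hand side are gone. O5-C9 drops to a single bond, and C10-C2 drops to a single bond. C9-C10 rises to a double bond. The triple bond C1-C6 drops to a double bond in the ring. The one group that is changed stands on C1: a trifluoromethyl group in the trifluoromethyl member, a methoxymethyl group in the methoxymethyl member. On the left-hand side it sits on the alkyne carbon C1. On the right-hand side it sits on that same atom, now a ring carbon bonded to O5, and so on an atom whose bonds change.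

Structures are not part of the comparison: reactants and products are those of B3LYP-D3(BJ)/def2-SVP, and so are the harmonic frequencies; lower means further towards the negative; at 1.0 kcal/mol or less apart, two reaction energies are too close to call; the level B3LYP-D3(BJ)/def2-SVP and the gas phase are common to the four reaction energies; a reaction energy is, for both members, the difference between the separate, relaxed molecules of the two sides, left-hand side subtracted from right-hand side; zero-point correction means adding, for each molecule, the energy that its harmonic vibrations keep at absolute zero.

The trifluoromethyl member has a reaction energy of -66.6 kcal/mol in electronic energy, the methoxymethyl member one of -65.6 kcal/mol; neither is named as the lower, since 1.0 kcal/mol is too close to call.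

In the zero-point-corrected energy, -61.1 kcal/mol is computed as the reaction energy of the trifluoromethyl member, -59.9 kcal/mol as that of the methoxymethyl member: the trifluoromethyl member is lower in reaction energy by 1.2 kcal/mol.

On paper, the methoxymethyl member's reaction forwards and the trifluoromethyl member's backwards add up to an exchange, whose energy is the methoxymethyl member's reaction energy less the trifluoromethyl member's.

From electronic energy to the zero-point-corrected energy, +5.5 kcal/mol is the shift of the trifluoromethyl member's reaction energy and +5.7 kcal/mol that of the methoxymethyl member's; that takes the difference from +1.0 kcal/mol to +1.2 kcal/mol: a change of 0.2 kcal/mol.

For 333 counted pairs from 229 reactions of the class, 0.1 kcal/mol is the median size of a difference's change, 5.6 kcal/mol that of a reaction energy's shift; in eight pairs out of ten the change is 0.3 kcal/mol or less; 217 pairs can be ranked in electronic energy, and in the zero-point-corrected energy the ranking is unchanged in 214, reversed in none and lost, as too close, in 3; this pair is one of the pairs counted for the class.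

For one more pair from the class, the difference in electronic energy is kept as the estimate in the zero-point-corrected energy, with 0.3 kcal/mol either way covering eight cases out of ten; the ranking is kept in 214 of 217 ranked pairs; single reaction energies are shifted at least twice as much, 5.6 kcal/mol against 0.1 kcal/mol in the median; the accuracy of the harmonic treatment is not what these counts test.

In this pair the difference changes by 0.2 kcal/mol, within the rule's 0.3 kcal/mol; and a ranking is possible in the zero-point-corrected energy (the trifluoromethyl member lower) but not in electronic energy.

How often such an estimate holds was counted on some computed cases of the class; for further cases it may hold less often.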